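Trust only what is drawn, to begin with. In the six-membered ring of `CC(C)[c:1]1nc[cH:3][n:2][n:6]1`, an isopropyl group sits on C1, with an unlabelled ring nitrogen next to it on one side and N6 on the other. C3 carries a hydrogen and stands next to N2, and N2 is bonded to N6. In `c1coc([C:4]#[CH:8])c1`, a furan ring sits on C4, while C8, at the other end of the triple bond, carries a hydrogen. The step as drawn is `CC(C)[c:1]1nc[cH:3][n:2][n:6]1.c1coc([C:4]#[CH:8])c1>>CC(C)[c:1]1nc[cH:3][cH:8][c:4]1-c1ccco1.[N:2]#[N:6]`. So C1-C4 and C3-C8 form, C1-N6 and N2-C3 break, and N2 with N6 leaves the ring as dinitrogen. In the new ring of `CC(C)[c:1]1nc[cH:3][cH:8][c:4]1-c1ccco1`, the furan ring on C4 stands next to the isopropyl group on C1, and the hydrogens on C3 and C8 are neighbours.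

The step drawn here, read from left to right, is a Diels-Alder reaction of a triazine or pyridazine with an alkyne in which dinitrogen leaves in the same kinetic step. From the saddle point the path followed at this level leads down to the aromatic ring and dinitrogen and passes the bicyclic adduct's geometry without stopping at a minimum.

Before any number, the terms must be plain. Unless something else is named, an energy here is an electronic energy at B3LYP-D3(BJ)/def2-SVP in the gas phase and a barrier is counted from the complex of the two partners. The charges are IAO charges and the bond orders are of Wiberg's kind, in the IAO basis.

The drawing carries no energy, so the calculation has to speak. How high is the barrier on the way to the new bonds C1-C4 and C3-C8? The calculation gives a barrier of 26.5 kcal/mol above the complex of the two partners, in electronic energy at B3LYP-D3(BJ)/def2-SVP in the gas phase. Beside it stands a barrier of 32.0 kcal/mol above the complex of the two partners, in electronic energy at ωB97M-V/def2-TZVP//B3LYP-D3(BJ)/def2-SVP in the gas phase.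

Where does the transition state lie? 16% of the stretch of the path in which the bonds change lies before the transition state. And how far have the bonds come there? Judged by how far the bond changes have come at the transition state, 20% on average (under 40% early, over 60% late), the transition state is early; the per cent of the stretch says where it lies on the way, which is another measure.

What distances do C1-C4 and C3-C8 actually show, and what of C1-N6 and N2-C3? At 16% of the stretch of the path in which the bonds change, the electronic energy at B3LYP-D3(BJ)/def2-SVP in the gas phase is 26.5 kcal/mol above the complex of the two partners, with C1-C4 at 2.61 Å (bond order 0.18), C3-C8 at 1.91 Å (0.50), C1-N6 at 1.37 Å (1.27), N2-C3 at 1.40 Å (1.19). Which of C3-C8 and C1-C4 has come further at the transition state? C3-C8 is further along than C1-C4 at the transition state. And C1-C4 against C1-N6? C1-C4 and C1-N6 are about equally far along at the transition state.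

A drawing gives the bonds and stays silent on their sequence. Do the bonds change together or one after the other? Along the path C3-C8 changes before C1-C4. By how much, for the two new bonds? C3-C8 reaches half of its change at 22% of the stretch of the path in which the bonds change, and C1-C4 reaches half of its change at 41% of that stretch. And C1-N6 with N2-C3? Along the path N2-C3 and C1-N6 change together. C1-N6 reaches half of its change at 68% of the stretch of the path in which the bonds change, and N2-C3 reaches half of its change at 67% of that stretch. The path runs in two stages through a single transition state, with no minimum between them.

Now to the two bonds that hold N2 and N6 in the ring. What remains of C1-N6 and N2-C3 further down the path? At 76% of the stretch of the path in which the bonds change, the electronic energy at B3LYP-D3(BJ)/def2-SVP in the gas phase is 22.0 kcal/mol below the complex of the two partners, with C1-C4 at 1.49 Å (bond order 1.08), C3-C8 at 1.45 Å (1.17), C1-N6 at 1.82 Å (0.51), N2-C3 at 1.84 Å (0.50).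

The path goes on beyond the point at 76% of that stretch: the energy there is still 70.5 kcal/mol above the minimum at the product end of the path. The calculation finds a reaction energy that comes to -92.5 kcal/mol between the minima at the two ends of the path, in electronic energy at B3LYP-D3(BJ)/def2-SVP in the gas phase.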